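Problem. Carbon monoxide is to be put into the amide bond of a secondary formamide with no catalyst: `[C-:9]#[O+:5].C[NH:4][CH:7]=O>>C[NH:4][C:9](=[O:5])[CH:7]=O`. How high is the barrier, and where does the transition state lie between the two sides? The convention for the answer comes next: the level is B3LYP-D3/TZVP in the gas phase and the energies are given in electronic energy, unless something else is named; a barrier is counted from the separate reactants, each as the data set optimised it on its own. The RGD1 data set gives the energies, at B3LYP-D3/TZVP; ours, on the set's geometries, are the bond orders and charges, at B3LYP-D3(BJ)/def2-SVP; the set assigned the saddle point to this reaction with a trained classifier, and it reports no path followed from it at a DFT level.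

Solution. Read the drawn structures side by side. In the reactants, N4 carries a methyl group, one hydrogen and the formyl carbon C7; the carbon monoxide carbon C9 is bonded to O5 alone. In the product, C9 sits between N4 and C7 and keeps O5 as a carbonyl oxygen. So N4-C7 breaks, while C7-C9 forms and N4-C9 forms. The three reacting atoms N4, C7 and C9 make a three-membered ring at the saddle point. The product is one molecule, an amide with a formyl group on its carbonyl carbon.

What should this cost? The forecaster reasoned that one carbon would have to bind two neighbours at once in a tight triangle, with poor overlap for both partial bonds. It thought that the amide bond is strong, and that the sharing of the nitrogen lone pair with the formyl group would have to be given up before C9 could bind to nitrogen. The forecaster judged carbon monoxide a weak partner toward both atoms, so it expected a demanding climb.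

For this step the calculation gives a 60.6 kcal/mol barrier in electronic energy at B3LYP-D3/TZVP in the gas phase (above the separate reactants, each as the data set optimised it on its own). On the height of the climb: the blind forecast of 52.0 kcal/mol for the barrier in electronic energy at B3LYP-D3/TZVP in the gas phase (above the separate reactants, each as the data set optimised it on its own) lies 8.6 kcal/mol under the calculated value. The two sides themselves differ by a reaction energy in electronic energy at B3LYP-D3/TZVP in the gas phase (between the molecules of the two sides, each as the data set optimised it on its own) that comes to -4.6 kcal/mol. For the way back, the calculation gives a 65.1 kcal/mol reverse barrier in electronic energy at B3LYP-D3/TZVP in the gas phase (above the product as the data set optimised it on its own).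

Next question: what does the triangle look like? The forecaster expected the bond to nitrogen to be the more advanced of the two new bonds. It reasoned that the nitrogen lone pair could reach the empty orbital on C9 more easily than the carbon framework could reorganise.

The calculated saddle point has C7-C9 at 1.60 Å and N4-C9 at 1.81 Å and N4-C7 at 1.65 Å at the transition state. On the carbon-carbon side of the triangle: the forecast of 2.00 Å for C7-C9 is 0.40 Å longer than the calculated value. On the nitrogen side: the forecast of 1.80 Å for N4-C9 is 0.01 Å shorter than the calculated value and counts as a hit.

Distances alone do not say how much of each bond is there, and a bond-order reading helps; bond orders are Wiberg bond orders in the IAO basis and charges are IAO charges, at B3LYP-D3(BJ)/def2-SVP on the data set's geometries. Between the two new bonds, the bond order of C7-C9 at the transition state, 0.77, is larger than that of N4-C9, 0.54. As a share of each bond's own change, C7-C9 stands at 83% of its change in bond order at the transition state, and N4-C9 stands at 43% of its change in bond order. The forecaster's guess that the bond to nitrogen would be the more advanced of the two did not hold. For the amide bond that is given up, N4-C7 stands at 48% of its change in bond order. The carbon monoxide unit shows C9-O5 with a bond order of 2.15.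

Last question: where does the saddle point lie between reactants and product? Over the triangle, the three forming and breaking bonds have made 58% of their change in bond order on average, and the transition state is central.

In short: a barrier of 60.6 kcal/mol in electronic energy at B3LYP-D3/TZVP in the gas phase (above the separate reactants, each as the data set optimised it on its own); a central transition state.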